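Which bonds change when the three-membered ring of this molecule opens, and how high is the barrier of that step?

Let us begin with the drawing, `CC1=N[C@H](C)[N@@+:4]2(C)[CH-:5][C@@H:7]12>>CC1=NC(C)[N:4](C)[CH:5]=[CH:7]1`, where N4 carries a methyl group and C5 and C7 carry one hydrogen each. The class of this step gathers steps that start from one molecule, drawn from a public data set and recomputed at one level, in each of which, as here, a carbon-nitrogen bond breaks and a carbon-carbon single bond becomes a double bond. The sorting looks at the changing bonds and at which of them share an atom, at nothing beyond in the molecule; the members hold up to 10 non-hydrogen atoms.

The reactant holds two fused rings. N4, C5 and C7 make up the three-membered ring. N4 and C7 also belong to a five-membered ring, and they are the two atoms that the rings share. C7 is bonded in that ring to a carbon that bears a second methyl group and a double bond to the ring's other nitrogen. N4 is bonded in that ring to a carbon that bears a third methyl group and one hydrogen. N4 bears a formal positive charge, and its neighbour C5 bears a formal negative charge. In the step, N4-C7 breaks and C5-C7 rises to a double bond. At the saddle point, the reacting atoms form a ring of three atoms. The product has one six-membered ring that holds both nitrogens and the new double bond, and N4 and C5 are neutral.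

One level throughout, B3LYP-D3(BJ)/def2-SVP, gas phase, geometries and harmonic frequencies included; in this class one molecule passes through the saddle point; each barrier is taken from the minimum at the reactant end of the path. The energy that vibrations keep at absolute zero, the zero-point energy, differs between starting point and saddle point: that difference is added to the electronic barrier. In electronic energy the barrier is 15.9 kcal/mol, with zero-point energy 14.3 kcal/mol: this step's correction comes to -1.6 kcal/mol. Over 74 counted steps of the class: a median correction of -1.1 kcal/mol, -1.4 kcal/mol to -0.7 kcal/mol for four in five; this step's correction lies under that range. On a further step of the class take 1.1 kcal/mol off the electronic barrier and keep a margin of 0.4 kcal/mol: that held in at least four of five counted steps. Applied here the rule yields 14.8 kcal/mol, the calculation 14.3 kcal/mol; that leaves 0.5 kcal/mol, which is outside the margin.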